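`O=[N+]([O-])[C:1]1=[C:8](C(F)(F)F)[O:6][C:2](=[O:10])[C:5]1=[O:7]`

A nitro group sits on C1 and a trifluoromethyl group on C8, and those two ring carbons share the one carbon-carbon double bond of the ring, in the reaction as drawn: `O=[N+]([O-])[C:1]1=[C:8](C(F)(F)F)[O:6][C:2](=[O:10])[C:5]1=[O:7]>>[O+:10]#[C-:2].O=[N+]([O-])[C:1]([C:8](C(F)(F)F)=[O:6])=[C:5]=[O:7]`. The step drawn here, read from left to right, is a loss of carbon monoxide from a furan-2,3-dione to an alpha-oxoketene.

The starting material is a five-membered ring with one oxygen in it and two carbonyl groups side by side. There is no hydrogen anywhere in the molecule. Go round the ring by the labels. C8 carries the trifluoromethyl group and is bonded to the ring oxygen O6. O6 is bonded on to C2, which carries O10 as a carbonyl oxygen. C2 is bonded to C5, which carries O7 as the second carbonyl oxygen, and C5 closes the ring to C1, the carbon with the nitro group. So the nitro group stands right next to the carbonyl carbon C5 and next to C8, and the trifluoromethyl group stands next to the ring oxygen O6. C2 has three partners as drawn: O6, O10 and C5. It bears no substituent of its own beyond its carbonyl oxygen.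

Two bonds break, O6-C2 and C2-C5, and these are the two bonds that hold C2 in the ring. C2 goes off with O10 as carbon monoxide, `[C-:2]#[O+:10]`, and C2-O10 rises to a triple bond. What stays behind is an open chain, `[O:7]=[C:5]=[C:1]([C:8](=[O:6])C(F)(F)F)[N+](=O)[O-]`. In that chain O6-C8 rises to a double bond, so the former ring oxygen is now a ketone oxygen on C8, and the trifluoromethyl group stays on that carbon. C1-C8 drops to a single bond and C5-C1 rises to a double bond. C5 and O7 are drawn with a double bond on both sides of the arrow, and together with C1 they make up the ketene unit of the product. The nitro group stays on C1, which now holds the ketene unit and the ketone carbon C8. At the saddle point, how far have the two breaking bonds come?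

How far a bond has come means the share that it has made of its change in Wiberg bond order between the path's two ends; energies are electronic, at B3LYP-D3(BJ)/def2-SVP, in the gas phase, counted from the minimum at the reactant end of the path. The step has a barrier of 22.5 kcal/mol and a reaction energy of +10.7 kcal/mol. At the saddle point O6-C2 measures 2.15 Å (bond order 0.18) and C2-C5 measures 2.05 Å (bond order 0.38). There the two breaking bonds have come 68% of their way on the mean; in its class, 158 steps computed alike, the median is 69% and eight of ten lie between 65% and 74%: this step lies inside that span. Up to a reaction energy of +18.8 kcal/mol, their median, these steps make up the less uphill half, with saddle points at a median of 67%; the other half at 72%: in this class the bonds have come less far at the saddle points of the less uphill steps; this step is of the less uphill half. Beside two other classes computed alike, from the most downhill on, each with its median reaction energy and the median of how far the bonds have come at its saddle points: 205 steps of the kind a 1,3-dipolar cycloaddition of a nitrile sulfide to an alkyne: -75.4 kcal/mol, 18%; 90 steps of the kind a [3,3]-sigmatropic rearrangement of an allylic imidate to an amide (the Overman type): -19.1 kcal/mol, 45%; this step's own class, 158 steps: +18.8 kcal/mol, 69%. Over the steps of this step's class the bond in O6-C2's place is the further along at the saddle point in 78 of every 100, the one in C2-C5's place in 0; in 22 the two are level or no call can be made; in this step O6-C2 is the further along.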